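In `C[CH:3]=O.C=[C:9](C)[NH2:6]>>C=[C:9](C)[C:3](C)=O.[NH3:6]`, the carbonyl carbon C3 of the aldehyde bears the hydrogen H3, and the alkene carbon C9 of the enamine bears the amino nitrogen N6. The class of this step gathers steps that start from two molecules, drawn from a public data set and recomputed at one level, in each of which, as here, a carbon-carbon bond forms, a hydrogen-nitrogen bond forms, a carbon-hydrogen bond breaks and a carbon-nitrogen bond breaks. Membership goes by the changing bonds and by which of them share an atom, not by what else the molecules bear; the largest member has 10 non-hydrogen atoms. The aldehyde is acetaldehyde: beside H3, C3 carries a methyl group and a doubly bonded oxygen. The enamine has a chain of three carbons: C9 stands in the middle, with a methyl group on one side, a methylene end joined by a double bond on the other, and N6 as a primary amino group with two hydrogens of its own. Each reacting carbon has three neighbours as drawn, and neither molecule bears a formal charge. The hydrogen H3 changes partner: the C3-H3 bond breaks and the N6-H3 bond forms. At C9 the substituent changes as well: the C9-N6 bond breaks and the C9-C3 bond forms. The reacting atoms C3, H3, N6 and C9 form a ring of four atoms at the saddle point. New in the product ketone is the bond C9-C3: C3 now bears a methyl group, the oxygen and C9, and C9 bears a methyl group, the methylene end and C3, while N6 with H3 is ammonia. Both barriers count from the separated molecules, at B3LYP-D3(BJ)/def2-SVP in the gas phase, with geometries and harmonic frequencies of that level; in this class two molecules meet at the saddle point. The zero-point energy is the vibrational energy left at absolute zero; the saddle point's share less the starting point's is added to the electronic barrier. This step's barrier: 70.8 kcal/mol in electronic energy, 70.1 kcal/mol with zero-point energy; the correction is -0.7 kcal/mol. Counted over 130 of the class's steps, the correction has a median of -1.6 kcal/mol; the middle four fifths reach from -2.6 kcal/mol to -0.4 kcal/mol; the step told here lies inside that range. With 1.6 kcal/mol taken off, the electronic barrier met the barrier with zero-point energy within 1.2 kcal/mol in at least four of five counted steps; the same serves for a further step of the class. Applied here the rule yields 69.2 kcal/mol, the calculation 70.1 kcal/mol; that leaves 0.9 kcal/mol, which is inside the margin.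

How often such an estimate holds was counted on some computed cases of the class; for further cases it may hold less often.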